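Question: how does `[H]/N=C1/CCC[CH2:5][O:7]1` lose dihydrogen from one carbon, and where along the path do the bonds change?

Start with the drawn structures. The reactant is a six-membered ring that holds one oxygen, O7. On one side O7 is bonded to the ring carbon that carries the exocyclic imine group. On the other side it is bonded to C5, a methylene carbon that bears the two hydrogens H5a and H5b and continues into the chain of three further methylene carbons. The labelled reaction is `[H]/N=C1/CCC[CH2:5][O:7]1>>[H][H].[H]/N=C1/CCC[C-:5]=[O+:7]1`. C5-H5a breaks, C5-H5b breaks, and H5a-H5b forms. The three atoms C5, H5a and H5b make up a ring of three atoms at the transition state. The products are dihydrogen and `[H]/N=C1/CCC[C-:5]=[O+:7]1`, in which C5 has no hydrogen, is drawn with a negative formal charge, and is joined by a double bond to a positively charged O7.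

What would one expect from this alone? The forecaster reasoned that trading two carbon-hydrogen bonds for one bond between the hydrogens and a divalent carbon should be costly. It reasoned that the lone pair on O7 would offset the cost only in part, and that the imine on the other side of O7 would weaken this help. The forecaster therefore expected the barrier to exceed the reaction energy, and it expected a late transition state close to the products in shape. On the sequence, the forecaster expected C5-H5a to stretch ahead of the others, and it expected H5a-H5b to build up only once that stretch had gone some way. The forecaster also expected a single transition state with no intermediate, so that the path would run in one stage.

Two conventions are needed for the walk along the path. On energies, what follows is electronic energy at B3LYP-D3(BJ)/def2-SVP in the gas phase wherever nothing else is named, with each barrier counted from the minimum at the reactant end of the path. On bonding, bond orders are Wiberg bond orders in the IAO basis.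

Look at the three-atom ring near the reactant end of the changing stretch, and at the distance between the two hydrogens in particular: 10% into the stretch of the path in which the bonds change, the electronic energy at B3LYP-D3(BJ)/def2-SVP in the gas phase stands at 67.0 kcal/mol above the minimum at the reactant end of the path; H5a-H5b is 1.34 Å long (bond order 0.05), C5-H5a is 1.57 Å long (0.80), C5-H5b is 1.11 Å long (0.88).

Next comes the top of the path. The calculation gives a barrier of 91.6 kcal/mol in electronic energy above the minimum at the reactant end of the path at B3LYP-D3(BJ)/def2-SVP in the gas phase. On the same geometries the calculation gives a barrier of 95.2 kcal/mol in electronic energy above the minimum at the reactant end of the path at ωB97M-V/def2-TZVP//B3LYP-D3(BJ)/def2-SVP in the gas phase. On the height, the blind forecast of 80.0 kcal/mol for the barrier in electronic energy above the minimum at the reactant end of the path at B3LYP-D3(BJ)/def2-SVP in the gas phase came out 11.6 kcal/mol too low.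

Where does the top lie among the bond changes? According to the calculation, the transition state lies at 47% of the stretch of the path in which the bonds change. On its position, the blind forecast that the transition state would be late does not hold: judged by how far the bond changes have come, the transition state is central.

Do the three bonds change one by one? The calculation locates each midpoint: C5-H5a is half changed at 41% of the stretch of the path in which the bonds change, C5-H5b is half changed at 46% of that stretch, and H5a-H5b is half changed at 47% of that stretch. At the top itself, C5-H5b and H5a-H5b are about equally far along at the transition state. On the sequence, the blind forecast that C5-H5a would change before H5a-H5b along the path has the numbers leaning in its favour: they put C5-H5a ahead, though not by enough on every measure for a firm call.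

How many stages are there? On the shape of the path, the forecast that the path would run in one stage holds: the path runs in one stage.

Finally look at the product end, where the hydrogen pair and C5 are to be inspected once again: 99% into the stretch of the path in which the bonds change, the electronic energy at B3LYP-D3(BJ)/def2-SVP in the gas phase stands at 85.6 kcal/mol above the minimum at the reactant end of the path; H5a-H5b is 0.79 Å long (bond order 0.92), C5-H5a is 2.65 Å long (0.06), C5-H5b is 2.03 Å long (0.07).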